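`c1ccc([CH:1]=[N+:5]=[N-:7])cc1.C[C:8]#[C:4]c1ccoc1`

We start with the ring of five atoms in which the bonds change: C1, N5, N7, C4 and C8. Let us put the phenyl member on the board as drawn, `c1ccc([CH:1]=[N+:5]=[N-:7])cc1.C[C:8]#[C:4]c1ccoc1>>C[C:8]1=[C:4](c2ccoc2)[N:7]=[N:5][C@H:1]1c1ccccc1`. Its alkyne, `C[C:8]#[C:4]c1ccoc1`, carries a methyl group on C8 and a furan ring on C4. The acetyl member brings the same alkyne to a different diazo compound, `CC(=O)[CH:1]=[N+:5]=[N-:7]`. In each member, C1 and N7 are the two ends of the diazo unit, with N5 between them, and C8 and C4 are the two carbons of the triple bond. Two bonds form, C1-C8 and N7-C4, and those two bonds close the ring. C1-N5 is double in the diazo compound as drawn and single in the ring, and C8-C4 is triple in the alkyne and double in the ring.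

What have we changed? Only the group on C1: phenyl in one member, acetyl in the other. C1 is itself a reacting atom. It takes on the new bond to C8, and the group stands directly on it. So we have two questions on the board. What does the swap do to the barrier? And what does it do at the transition state, at C1 and at the far end of the ring?

For the energies, here the level is ωB97M-V/def2-TZVP//B3LYP-D3(BJ)/def2-SVP in the gas phase, energies are told in electronic energy and a barrier is measured from the separated molecules, save where something else is named. In the calculation, going from the phenyl member to the acetyl member raises the barrier in electronic energy above the separated molecules at ωB97M-V/def2-TZVP//B3LYP-D3(BJ)/def2-SVP in the gas phase by 2.1 kcal/mol, from 18.4 kcal/mol to 20.5 kcal/mol.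

Now we set the two transition states next to each other. For what follows, the bond orders are of Wiberg's kind, in the IAO basis and the charges are IAO charges, at B3LYP-D3(BJ)/def2-SVP. We begin with C1-C8, the new bond on the carbon that bears the group. Computed side by side, the two members are about the same in the C1-C8 distance, the charge on C8 and the charge on C4, all at the transition state.

Next we cross the ring to the other new bond, N7-C4. At this bond, N7-C4 at the transition state of the acetyl member, 2.24 Å, is shorter than that bond at the transition state of the phenyl member, 2.29 Å.

Back on the carbon that carries the group, what charge do we find? In the optimised structures, the charge on C1 at the transition state of the phenyl member, -0.13 e, is more positive than that at the transition state of the acetyl member, -0.17 e. Moving along the ring to N7, we write a charge of -0.09 e on N7 at the transition state of the phenyl member beside a charge of -0.07 e on N7 at the transition state of the acetyl member.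

Where on the path do these saddle points stand? The transition state is early in both members.

And where does the step end, with the ring closed? Here the reaction energy in electronic energy between the separate, relaxed molecules of the two sides at ωB97M-V/def2-TZVP//B3LYP-D3(BJ)/def2-SVP in the gas phase for the phenyl member, -53.0 kcal/mol, is lower than that for the acetyl member, -49.3 kcal/mol.

One more line goes on the board, the pair of barriers from the geometry calculation. There, the barrier in electronic energy above the separated molecules at B3LYP-D3(BJ)/def2-SVP in the gas phase for the phenyl member, 15.0 kcal/mol, is lower than that for the acetyl member, 16.3 kcal/mol.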